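`COC(=O)[C:1]1=[C:10](C(C)C)[N:7](C)[C:9](=[O:4])[C:8]1=[O:6]>>COC(=O)[C:1](/[C:10](C(C)C)=[N:7]/C)=[C:8]=[O:6].[C-:9]#[O+:4]`

`COC(=O)[C:1]1=[C:10](c2ccccc2F)[N:7](C)[C:9](=[O:4])[C:8]1=[O:6]>>COC(=O)[C:1](/[C:10](c1ccccc1F)=[N:7]/C)=[C:8]=[O:6].[C-:9]#[O+:4]`

The two reactions drawn here belong to one class: read from left to right, each is a loss of carbon monoxide from a pyrrole-2,3-dione to an imidoylketene.

The isopropyl member and the 2-fluorophenyl member differ in one group, the one on C10: an isopropyl group joined through its central carbon, or a benzene ring joined through a ring carbon, with a fluorine on the neighbouring ring carbon. Everything else in the two drawings is the same. Each starting molecule is a five-membered ring of one nitrogen and four carbons. N7 carries a methyl group and is bonded to C9 and C10. C9 carries O4 as a carbonyl, and its neighbour C8 carries O6 as a second carbonyl. C8 is bonded to C1, which carries the methyl ester, and C1 is joined to C10 by the ring's double bond. In both members two ring bonds break, N7-C9 and C9-C8, and the ring opens. C9 leaves with O4 as carbon monoxide, and C9-O4 rises to a triple bond. N7-C10 rises to a double bond, the imine of the product. C1-C10 drops to a single bond. C8-C1 rises to a double bond, the ketene unit of the product, with the ester on C1. The changed group sits on C10, an atom whose two ring bonds change order, directly next to N7, one end of a breaking bond. The products are carbon monoxide and the open-chain imidoylketene, which carries the changed group on its imine carbon.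

Electronic energy and the level B3LYP-D3(BJ)/def2-SVP apply to every barrier here; both members' barriers are counted from the reactant at its lowest located minimum; the geometries come from the gas phase for both media; two barriers that lie 1.0 kcal/mol or less apart count as too close to call.

In the gas phase the calculation gives 49.7 kcal/mol for the isopropyl member and 45.4 kcal/mol for the 2-fluorophenyl member; the 2-fluorophenyl member's is the lower by 4.3 kcal/mol.

The isopropyl member's barrier stands at 55.5 kcal/mol and the 2-fluorophenyl member's at 51.5 kcal/mol in a conductor-like polarizable continuum model of acetonitrile; the 2-fluorophenyl member's is the lower by 4.0 kcal/mol.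

The isopropyl member's barrier moves by +5.8 kcal/mol from the gas phase to the conductor-like model of acetonitrile, the 2-fluorophenyl member's by +6.1 kcal/mol: the gap (the 2-fluorophenyl member's barrier less the isopropyl member's) goes from -4.3 kcal/mol to -4.0 kcal/mol and so moves by 0.3 kcal/mol.

Among 252 counted pairs that 158 reactions of the class form, a barrier's move has a median size of 5.2 kcal/mol, a gap's move one of 0.6 kcal/mol, and eight of ten gaps move by no more than 1.4 kcal/mol; of the 186 pairs with a called gap in the gas phase the order is the same in the conductor-like model of acetonitrile for 172, the other way round for none and too close to call for 14; this pair is one of those counted.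

As for a further pair of this class, the estimate of the gap in the conductor-like model of acetonitrile is the gap in the gas phase, to within 1.4 kcal/mol in eight cases of ten; a single barrier is another matter: its median move, 5.2 kcal/mol, is at least twice the gap's, 0.6 kcal/mol; these numbers leave aside how near the continuum model comes to the truth.

Worked on this pair: a move of 0.3 kcal/mol, within the allowance of 1.4 kcal/mol; the order of the two holds, with the 2-fluorophenyl member the lower in the gas phase as in the conductor-like model of acetonitrile.

How often such an estimate holds was counted on some computed cases of the class; for further cases it may hold less often.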